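Look first at the azide, `N#Cc1cccc([N:1]=[N+:2]=[N-:7])c1`. N1 carries the phenyl ring, and a cyano group stands meta to that nitrogen on the ring. N2 is the central atom of the chain, and N7 is its bare terminal nitrogen. The alkene is `C[Se][CH:6]=[CH2:8]`. Its C6 carries a methylseleno group and one hydrogen, while C8 is a methylene end.

Which bonds can form between these two molecules? The two ends of the azide chain, N1 and N7, meet the two alkene carbons, and there are two ways to lay one partner across the other. The substituted carbon at terminal nitrogen path is drawn as `N#Cc1cccc([N:1]=[N+:2]=[N-:7])c1.C[Se][CH:6]=[CH2:8]>>C[Se][C@H:6]1[N:7]=[N:2][N:1](c2cccc(C#N)c2)[CH2:8]1`: N1-C8 forms, N7-C6 forms, and the product is `C[Se][C@@H]1CN(c2cccc(C#N)c2)N=N1`. The substituted carbon at substituted nitrogen path is drawn as `N#Cc1cccc([N:1]=[N+:2]=[N-:7])c1.C[Se][CH:6]=[CH2:8]>>C[Se][C@@H:6]1[N:1](c2cccc(C#N)c2)[N:2]=[N:7][CH2:8]1`: N1-C6 forms, N7-C8 forms, and the product is `C[Se][C@H]1CN=NN1c1cccc(C#N)c1`. Each product is a ring of five atoms, and in each the carbon-carbon double bond drops to a single bond, as does the N1-N2 double bond.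

Which way should the azide lie across the alkene? The forecaster reasoned that the methylseleno group would feed its lone pair into the alkene. It reasoned that C8 would then be the nucleophilic end. The forecaster thought that the cyano-bearing aryl group would make the azide more electrophilic, and that N7 would be its electrophilic terminus. From the structures one would then expect N7 to bond to C8 and C6 to end up on N1. The forecaster argued that the reverse pairing would be mismatched at both ends. The forecaster judged that selenium would be a softer donor than oxygen or nitrogen, and that the polarization would stop short of extreme. The forecaster expected that the substituted carbon at substituted nitrogen path would have the lower barrier, and it guessed a definite gap between the two paths.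

What follows is electronic energy at ωB97M-V/def2-TZVP on geometries from B3LYP-D3(BJ)/def2-SVP in the gas phase, with each barrier counted from the separated molecules, wherever nothing else is named. Concerning the two barriers, the blind forecast that the substituted carbon at substituted nitrogen path would have the lower barrier holds: the barrier in electronic energy above the separated molecules at ωB97M-V/def2-TZVP//B3LYP-D3(BJ)/def2-SVP in the gas phase on the substituted carbon at substituted nitrogen path, 19.1 kcal/mol, is lower than that on the substituted carbon at terminal nitrogen path, 20.9 kcal/mol. The blind forecast of 3.0 kcal/mol for the gap by which the substituted carbon at substituted nitrogen path would lie below the other, both barriers taken in electronic energy above the separated molecules at ωB97M-V/def2-TZVP//B3LYP-D3(BJ)/def2-SVP in the gas phase, came out 1.2 kcal/mol too large, which counts as a hit.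

How far have the bonds come at the first saddle point? By bond order is meant the Wiberg bond order in the IAO basis, at B3LYP-D3(BJ)/def2-SVP. At each saddle point the reacting atoms form a ring of five atoms. The optimised structure of the one path has N1-C8 at 2.12 Å and N7-C6 at 2.16 Å at the transition state of the substituted carbon at terminal nitrogen path. On average the two forming bonds stand at 35% of their change in bond order. That saddle point has a synchronicity of 1.00 at the transition state of the substituted carbon at terminal nitrogen path.

And at the second saddle point? The optimised structure there has N1-C6 at 2.28 Å and N7-C8 at 2.04 Å at the transition state of the substituted carbon at substituted nitrogen path. N7-C8 is further along than N1-C6 at the transition state of the substituted carbon at substituted nitrogen path. On average the two forming bonds stand at 34% of their change in bond order at the transition state of the substituted carbon at substituted nitrogen path. This saddle point has a synchronicity of 0.76 at the transition state of the substituted carbon at substituted nitrogen path.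

What does the calculation say when the two paths are set side by side? The substituted carbon at substituted nitrogen path is favoured over the substituted carbon at terminal nitrogen path, of the paths computed. On the gap itself, the barrier in electronic energy above the separated molecules at ωB97M-V/def2-TZVP//B3LYP-D3(BJ)/def2-SVP in the gas phase of the substituted carbon at substituted nitrogen path lies 1.8 kcal/mol below that of the substituted carbon at terminal nitrogen path.

What sets the two transition states apart? For the progress of the forming bonds, the mean share of their change in bond order that the two forming bonds have made at the transition state of the substituted carbon at terminal nitrogen path, 35%, and that at the transition state of the substituted carbon at substituted nitrogen path, 34%, are about the same. For the balance between those bonds, the synchronicity at the transition state of the substituted carbon at terminal nitrogen path, 1.00, is larger than that at the transition state of the substituted carbon at substituted nitrogen path, 0.76. As to the position along the path, the transition state is early in both paths.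

What of the two products? The reaction energy in electronic energy between the separate, relaxed molecules of the two sides at ωB97M-V/def2-TZVP//B3LYP-D3(BJ)/def2-SVP in the gas phase on the substituted carbon at substituted nitrogen path, -32.5 kcal/mol, is lower than that on the substituted carbon at terminal nitrogen path, -31.4 kcal/mol. There remains a further pair of barriers, and here the barrier in electronic energy above the separated molecules at B3LYP-D3(BJ)/def2-SVP in the gas phase on the substituted carbon at substituted nitrogen path, 11.8 kcal/mol, is lower than that on the substituted carbon at terminal nitrogen path, 14.7 kcal/mol.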